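`C[CH2:1][OH:9].COC(=O)C[C@H](C)[CH:6]=[O:5]>>C[CH:1]=[O:9].COC(=O)C[C@H](C)[CH2:6][OH:5]`

`C[CH2:1][OH:9].C[C@H](C(F)(F)F)[CH:6]=[O:5]>>C[CH:1]=[O:9].C[C@H](C(F)(F)F)[CH2:6][OH:5]`

The pair shown is made of two reactions of a single class: from left to right as drawn, an uncatalysed transfer of two hydrogens from an alcohol to a carbonyl group each time.

The single change between the two structures is one group: the (methoxycarbonyl)methyl member carries a (methoxycarbonyl)methyl group where the trifluoromethyl member carries a trifluoromethyl group. On the left-hand side of each member stand ethanol, with C1 as its alcohol carbon and O9 as its oxygen, and an aldehyde, with C6 as its carbonyl carbon and O5 as its oxygen. On the right-hand side stand acetaldehyde, built on C1 and O9, and a primary alcohol, built on C6 and O5. Two bonds are new on the right-hand side, H1-C6 and H9-O5. Two bonds of the left-hand side are gone, H1-C1 and O9-H9. C1-O9 rises to a double bond, and C6-O5 drops to a single bond. The changed group stands on none of these atoms. On the left-hand side it is bonded to the carbon next to the aldehyde carbon C6, one atom removed from C6 and two from O5. On the right-hand side it is bonded to that same carbon, now next to the alcohol carbon C6. In the (methoxycarbonyl)methyl member a methylene joins the ester to that carbon; in the trifluoromethyl member the carbon bearing the three fluorines is bonded to it directly.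

The four reaction energies are computed at B3LYP-D3(BJ)/def2-SVP for the gas phase; one definition serves both members: right-hand side less left-hand side, taken between the separate, relaxed molecules of the two sides; lower means further towards the negative; at 1.0 kcal/mol or less apart, two reaction energies are too close to call; the same structures, optimised at B3LYP-D3(BJ)/def2-SVP, are used for both kinds of energy, and the harmonic frequencies come from that level; free energy is meant at 298.15 K, with each molecule as an ideal gas at 1 atm.

In electronic energy, -3.4 kcal/mol is computed as the reaction energy of the (methoxycarbonyl)methyl member, -5.3 kcal/mol as that of the trifluoromethyl member; the two differ by 1.9 kcal/mol, with the trifluoromethyl member the lower.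

The (methoxycarbonyl)methyl member has a reaction energy of -2.0 kcal/mol in free energy, the trifluoromethyl member one of -4.5 kcal/mol, so that the trifluoromethyl member lies 2.5 kcal/mol lower.

The difference, the trifluoromethyl member's reaction energy less the (methoxycarbonyl)methyl member's, is what a formal exchange would cost or give: the trifluoromethyl member's reaction forwards together with the (methoxycarbonyl)methyl member's backwards.

The shifts from electronic energy to free energy are +1.4 kcal/mol (the (methoxycarbonyl)methyl member) and +0.8 kcal/mol (the trifluoromethyl member); the difference was -1.9 kcal/mol and becomes -2.5 kcal/mol: a change of 0.6 kcal/mol.

In this class, where 242 pairs of 215 reactions are counted, signs aside, the median is 0.9 kcal/mol for a reaction energy's shift and 0.4 kcal/mol for a difference's change, and 0.9 kcal/mol bounds the change in eight pairs out of ten; a lower member can be named in electronic energy in 153 pairs: in free energy the same member is lower in 142, the other in none, and the call is too close in 11; that count includes this pair.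

For one more pair from the class, take the difference as it stands in electronic energy and use that value in free energy: eight pairs out of ten stay within 0.9 kcal/mol; the lower member stays the lower in 142 of 153 pairs that can be ranked; for a single reaction energy the median shift is 0.9 kcal/mol, two times the difference's 0.4 kcal/mol or more; agreement between the two settings is counted; the accuracy of the harmonic treatment is a separate matter.

This pair's own difference changes by 0.6 kcal/mol between the two settings, within the rule's 0.9 kcal/mol; the ranking is the same both times: the trifluoromethyl member lies lower in electronic energy and in free energy.

How often such an estimate holds was counted on some computed cases of the class; for further cases it may hold less often.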